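The structures as drawn are `n1(c2c(c(N)nc[n:8]2)nc1)C(=O)NC(C)(C)C.c1c(F)ccc(c1)[CH2:9][Br:3]>>C(=O)(n1cnc2c1[n+:8](cnc2N)[CH2:9]c1ccc(cc1)F)NC(C)(C)C.[Br-:3]`. The substrate joins a five-membered ring to a six-membered ring; a nitrogen of the five-membered ring bears a carbonyl group carrying a tert-butylamino group, and a carbon of the six-membered ring bears an amino group. N8 bears no substituent, and its two ring neighbours are a carbon bearing hydrogen and the fusion carbon bonded to that acylated nitrogen. C9 is a methylene carbon between Br3 and a benzene ring with fluorine in the para position. In the product N8 has a formal positive charge and bromide stands apart as an anion. Between the two sides, N8-C9 forms and C9-Br3 breaks. In kind, the step is a halide displacement at carbon by a pyridine-type ring nitrogen. How high is the barrier of this step? In which kind of energy is it given, and from which zero is it counted?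

OrbMol v2 (a neural network potential) yielded both energies and geometries. For the energies below, the measure is gas-phase electronic energy, from the separated molecules, unless noted. In this setting the step has a barrier of 30.5 kcal/mol above the isolated molecules, in electronic energy. The treatment of low modes after Grimme gives each vibration an entropy between that of a harmonic oscillator and that of a free rotor, nearer the rotor the softer the vibration, and it leaves zero-point energy and enthalpy harmonic. In the calculation, the barrier from the separate molecules rises by 15.4 kcal/mol when free energy (Grimme's treatment of low modes, 1 atm and 298 K) replaces electronic energy. The step then has a barrier of 45.9 kcal/mol above the separate molecules, in free energy. The barrier belongs to a single starting conformer.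

From where is the barrier counted? Two partners offer two zeros for one saddle point. Here, counting from the complex of the two partners instead of the separate molecules adds 10.9 kcal/mol to the electronic barrier. The same saddle point carries a barrier of 41.4 kcal/mol above the complex of both partners, in electronic energy. Beside it stands a barrier of 42.0 kcal/mol above the complex of the two partners, in free energy. The potential stands in for ωB97M-V/def2-TZVPD.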